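`Clc1ccccc1[C:7]#[N+:4][O-:8].CO[C:1]#[CH:3]>>CO[c:1]1[c:7](-c2ccccc2Cl)[n:4][o:8][cH:3]1`

`Clc1ccccc1[C:7]#[N+:4][O-:8].FC(F)(F)[C:1]#[CH:3]>>FC(F)(F)[c:1]1[c:7](-c2ccccc2Cl)[n:4][o:8][cH:3]1`

As drawn, from left to right, either reaction is a 1,3-dipolar cycloaddition of a nitrile oxide to an alkyne.

The single change between the two structures is the group on C1: a methoxy group in the methoxy member, a trifluoromethyl group in the trifluoromethyl member. In the methoxy member the oxygen of this group is bonded to C1, and in the trifluoromethyl member its carbon is. Everything else in the two drawings is identical. Both reactions use one nitrile oxide, the chain of C7, N4 and O8, with a formal positive charge on N4 and a formal negative charge on O8. C7 is joined to N4 by a triple bond and carries a chlorophenyl ring, with the chlorine on the ring carbon next to the point of attachment. The other molecule is a terminal alkyne, in which C1 and C3 are joined by a triple bond and C3 carries hydrogen. Two bonds form: C7-C1 and O8-C3. The changed group therefore stands directly on an atom of a new bond. No pair of atoms bonded in the reactants comes apart; C7-N4 and C1-C3 are drawn as triple bonds in the reactants and as ring bonds in the products. Each product is an isoxazole, a ring of five atoms running O8, N4, C7, C1, C3, with no formal charges. It carries the chlorophenyl ring on C7, the changed group on C1 and hydrogen on C3.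

Both kinds of energy are computed on one set of geometries, optimised at B3LYP-D3(BJ)/def2-SVP, with the harmonic frequencies from there; all barriers here come from one level, B3LYP-D3(BJ)/def2-SVP, in the gas phase; for either member a barrier is the height above the separated molecules; at 1.0 kcal/mol or less a gap counts as too close to call; a free energy here means 298.15 K and an ideal gas at 1 atm for every molecule; at the saddle point the two molecules move as one: of two molecules' translation and rotation only one molecule's is left, and the free energy counts that loss where the electronic energy does not.

In electronic energy the calculation gives 11.8 kcal/mol for the methoxy member and 6.7 kcal/mol for the trifluoromethyl member; the gap is 5.1 kcal/mol, and the lower barrier is the trifluoromethyl member's.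

In free energy one finds a barrier of 24.5 kcal/mol for the methoxy member and of 19.4 kcal/mol for the trifluoromethyl member, a gap of 5.1 kcal/mol with the trifluoromethyl member as the lower.

With the change of the kind of energy the methoxy member's barrier moves by +12.7 kcal/mol and the trifluoromethyl member's by +12.7 kcal/mol: taken as the trifluoromethyl member's barrier less the methoxy member's, the gap is -5.1 kcal/mol before the change and after, the same to the tenth.

Across 182 counted pairs of 139 reactions in this class, 12.2 kcal/mol is the median size of a barrier's move and 0.6 kcal/mol that of a gap's; eight of ten gaps move by 1.2 kcal/mol or less; of the 99 pairs whose gap is called in electronic energy, the order in free energy is the same in 81, the reverse in 1 and too close to call in 17; the count takes in this pair too.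

For a further pair of this class, the gap in free energy is usually found within 1.2 kcal/mol of the gap in electronic energy; against a gap's 0.6 kcal/mol, a barrier's own median move is 12.2 kcal/mol: twice as much or more; these numbers are on the change of the kind of energy alone, not on how true the harmonic treatment is.

With 0.0 kcal/mol, the move of this pair's gap lies within the allowance of 1.2 kcal/mol; the order of the two holds, with the trifluoromethyl member the lower in electronic energy as in free energy.

How often such an estimate holds was counted on some computed cases of the class; for further cases it may hold less often.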